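`C[CH2:3][OH:8].Clc1cccc([N:5]=[CH2:4])c1>>C[CH:3]=[O:8].Clc1cccc([NH:5][CH3:4])c1`

`C[CH2:3][OH:8].CC(C)[N:5]=[CH2:4]>>C[CH:3]=[O:8].CC(C)[NH:5][CH3:4]`

One class holds both reactions shown: taken from left to right as drawn, either one is an uncatalysed transfer of two hydrogens from an alcohol to an imine.

The 3-chlorophenyl member and the isopropyl member have the same alcohol on the left-hand side, ethanol, and the same aldehyde on the right-hand side, acetaldehyde. Beside the ethanol stands an imine, with its methylene end, C4, double-bonded to N5. Beside the acetaldehyde stands a secondary amine, in which C4 is a methyl group on N5 and N5 carries the former H8. The bond changes are the same in both members. The right-hand side has two new bonds, H3-C4 and H8-N5. Two bonds of the ethanol are gone, H3-C3 and O8-H8. C3-O8 rises to a double bond, and C4-N5 drops to a single bond. The one group that is changed sits directly on N5, an atom whose bonds change, on both sides of each reaction, and so it is next to C4. In the 3-chlorophenyl member it is a benzene ring joined to N5 through a ring carbon, and the chlorine stands further off, on the second ring carbon along from that one. In the isopropyl member it is joined to N5 through the carbon that carries its two methyl groups.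

Lower means more negative or less positive, and a lower member is named only where the two differ by more than 1.0 kcal/mol; structures are not part of the comparison: reactants and products are the gas-phase ones in both media; the four reaction energies are electronic energies, computed at B3LYP-D3(BJ)/def2-SVP; for both members the reaction energy is taken between the separate, relaxed molecules of the two sides, right-hand side less left-hand side.

The 3-chlorophenyl member has a reaction energy of -15.4 kcal/mol in the gas phase, the isopropyl member one of -9.2 kcal/mol: the 3-chlorophenyl member is lower in reaction energy by 6.2 kcal/mol.

For the reaction energy in a conductor-like polarizable continuum model of acetonitrile the calculation returns -16.3 kcal/mol for the 3-chlorophenyl member and -8.8 kcal/mol for the isopropyl member: the 3-chlorophenyl member is lower in reaction energy by 7.5 kcal/mol.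

Run the isopropyl member's reaction forwards and the 3-chlorophenyl member's backwards, on paper: the energy of that exchange is the isopropyl member's reaction energy less the 3-chlorophenyl member's.

The 3-chlorophenyl member's reaction energy shifts by -0.9 kcal/mol between the gas phase and the conductor-like model of acetonitrile; the isopropyl member's shifts by +0.4 kcal/mol; the difference between the two changes by 1.3 kcal/mol, from +6.2 kcal/mol to +7.5 kcal/mol.

For 133 pairs from 123 reactions of the class, by size, reaction energies shift by 0.6 kcal/mol in the median and differences change by 0.5 kcal/mol; eight in ten differences change by no more than 1.0 kcal/mol; for the 91 pairs that can be ranked in the gas phase, the ranking in the conductor-like model of acetonitrile is the same in 89, reversed in none and too close to call in 2; that count includes this pair.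

If the pair is a new one of this class, no correction is applied: the difference in the gas phase is taken over in the conductor-like model of acetonitrile, and eight times out of ten that misses by 1.0 kcal/mol or less; in 89 of the 91 ranked pairs the lower member stays the same; for a single reaction energy the median shift is 0.6 kcal/mol, above the difference's 0.5 kcal/mol yet under two times that; the accuracy of the continuum model is not what these counts test.

This pair: a change of 1.3 kcal/mol in the difference, outside the 1.0 kcal/mol that covers eight pairs in ten; the ranking is the same both times: the 3-chlorophenyl member lies lower in the gas phase and in the conductor-like model of acetonitrile.

How often such an estimate holds was counted on some computed cases of the class; for further cases it may hold less often.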